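Question: what barrier and what transition state belong to the step `c1(C#Cc2cc[c:3]([CH:7]=[CH2:6])nc2)csc(n1)C.[C:9](F)(F)F>>F[C:9]([CH2:6][CH:7][c:3]1ccc(cn1)C#Cc1nc(C)sc1)(F)F`?

On seeing the structures, the forecaster thought of an electrophilic radical attacking C6, the unsubstituted terminal carbon of the vinyl group. The forecaster reasoned that the unpaired electron would end up on C7, delocalized into the pyridine ring. The step should be strongly exothermic, because a pi bond would be traded for a strong sigma bond and radical stabilization would be gained. The forecaster concluded that the transition state should be early and reactant-like. The radical's low-lying singly occupied orbital should interact well with the high-lying pi orbital of the alkene. The forecaster argued that the electron-poor pyridine and the alkynyl substituent would slow this addition a little. The extended conjugation should favour the developing radical, and the two effects should partly cancel. The forecaster pictured the partners as weakly bound, with the radical near the pi system or a ring edge. The barrier from that bound pair should exceed the barrier from separated species. At an early transition state the forming bond should remain long.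

The step is an addition of a carbon radical to the methylene carbon of a vinyl arene.

In the reactants C6 and C7 are joined by the double bond of the vinyl group, and C7 is bonded to the ring atom C3. C9 is the carbon of the trifluoromethyl radical. In the product C6-C9 is a new bond, C6-C7 becomes single, and C7 carries the unpaired electron as drawn.

Both energies and geometries were taken from the neural network potential OrbMol v2.

For the energies of this step, barriers start from the two partners' complex, in gas-phase electronic energy.

This addition has a barrier of 1.6 kcal/mol. Only one starting conformer and arrangement of the partners was followed.

The blind guess of 3.0 kcal/mol for the barrier proved 1.4 kcal/mol too high.

For the step as a whole, the computation shows a -46.2 kcal/mol reaction energy, from one end of the path to the other.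

The geometries come next. Around C7 stand a C6-C7 distance of 1.33 Å in the path's first minimum and a C7-C3 distance of 1.47 Å at the path's reactant end. The new bond appears with C6-C9 of length 1.51 Å at the product end of the path, beside C6-C7 at 1.49 Å at the end of the path and a C7-C3 distance of 1.40 Å at the product end of the path. The saddle point has C6-C7 measuring 1.34 Å in the transition state and a C7-C3 distance of 1.47 Å at the saddle point, together with a C6-C9 distance of 2.55 Å at the saddle.

The guess of 2.35 Å for C6-C9 lay 0.20 Å too short. The potential mimics ωB97M-V with def2-TZVPD.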